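`C/[N+:6]([CH2-:9])=[CH:5]/[C:2](C)=O.CO[CH:7]=[CH2:1]>>CO[C@@H:7]1[C@@H:5]([C:2](C)=O)[N:6](C)[CH2:9][CH2:1]1`

`C/[N+:6]([CH2-:9])=[CH:5]/[C:2](C)=O.FC(F)(F)[CH:7]=[CH2:1]>>C[N:6]1[CH2:9][CH2:1][C@H:7](C(F)(F)F)[C@H:5]1[C:2](C)=O`

The two reactions shown share their class: either one, taken from left to right as drawn, is a 1,3-dipolar cycloaddition of an azomethine ylide to an alkene.

Both reactions share one left-hand partner: an azomethine ylide in which N6 carries a methyl group and a positive formal charge, C9 is a methylene end with a negative formal charge, and C5 carries an acetyl group. The second partner in each case is an alkene whose double bond joins C7 and C1, with C1 as its methylene end. In the methoxy member, the oxygen of a methoxy group is bonded to C7; in the trifluoromethyl member, the carbon of a trifluoromethyl group occupies that position. The right-hand side of each reaction is one neutral molecule containing a five-membered ring with one nitrogen atom. Two bonds form between the partners: C5-C7 and C9-C1. C7-C1 drops to a single bond. The carbon-nitrogen double bond of the ylide is drawn as a single bond on the right-hand side, and both formal charges are gone. No pair of atoms bonded on the left-hand side is parted on the right-hand side. The group that differs stands on C7 on both sides, directly on an atom whose bonds change: on an alkene carbon at the left, and on a ring carbon bonded to C5 and C1 at the right.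

The level B3LYP-D3(BJ)/def2-SVP and electronic energy are common to the four reaction energies; the four numbers rest on the structures optimised in the gas phase; reaction energies are ranked with their signs, the more negative being the lower, and not ranked at 1.0 kcal/mol or less apart; for both members the reaction energy is taken between the separate, relaxed molecules of the two sides, right-hand side less left-hand side.

The reaction energies in the gas phase are -48.1 kcal/mol (the methoxy member) and -54.6 kcal/mol (the trifluoromethyl member); the difference comes to 6.5 kcal/mol, and the lower value belongs to the trifluoromethyl member.

Taken in a conductor-like polarizable continuum model of toluene, the reaction energy is -45.6 kcal/mol in the methoxy member's case and -52.0 kcal/mol in the trifluoromethyl member's; the two differ by 6.4 kcal/mol, with the trifluoromethyl member the lower.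

On paper, the trifluoromethyl member's reaction forwards and the methoxy member's backwards add up to an exchange, whose energy is the trifluoromethyl member's reaction energy less the methoxy member's.

From the gas phase to the conductor-like model of toluene, +2.5 kcal/mol is the shift of the methoxy member's reaction energy and +2.6 kcal/mol that of the trifluoromethyl member's; the difference reads -6.5 kcal/mol in the gas phase and -6.4 kcal/mol in the conductor-like model of toluene and so changes by 0.1 kcal/mol.

For this class the count runs over 381 pairs, which draw on 354 reactions: the median shift of a reaction energy is 2.3 kcal/mol in size, the median change of a difference 0.3 kcal/mol; eight in ten differences change by 0.5 kcal/mol or less; a lower member can be named in the gas phase in 298 pairs: in the conductor-like model of toluene the same member is lower in 288, the other in none, and the call is too close in 10; this pair was itself counted.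

If the pair is a new one of this class, estimate the difference in the conductor-like model of toluene by the one in the gas phase; eight times out of ten the two lie within 0.5 kcal/mol; the lower member stays the lower in 288 of 298 pairs that can be ranked; single reaction energies are shifted at least twice as much, 2.3 kcal/mol against 0.3 kcal/mol in the median; the 0.5 kcal/mol reflects how the differences scatter, not how accurate the continuum model is.

In this pair the difference changes by 0.1 kcal/mol, within the rule's 0.5 kcal/mol; the ranking is the same both times: the trifluoromethyl member lies lower in the gas phase and in the conductor-like model of toluene.

How often such an estimate holds was counted on some computed cases of the class; for further cases it may hold less often.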